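`C1C(Cn2c(C(C)C)ncc2)C[CH2:2][N:3]([CH2:1]1)[C:6]([C@@H:5]1Cc2cccc(OC)c2[O:4]1)=[O:7]`

Start at the methoxy group on the benzene ring. That ring is fused to a dihydrofuran ring, and stepping from its oxygen O4 brings you to C5, a stereocentre. C5 carries the carbonyl carbon C6, with O7 on it, and C6 is bonded to N3 of a piperidine, whose ring carbons C1 and C2 both sit on N3. The far carbon of that piperidine holds a methylene arm to an imidazole nitrogen, and the imidazole carries an isopropyl group. You asked how this molecule moves and what the motion costs, and the moving part is C6-N3. What happens here is a rotation about the carbon-nitrogen bond of a tertiary amide. Every value below comes from one computed path. The neural network potential OrbMol v2 produced both energies and geometries.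

A forecaster went first, given a note on the starting form, the drawing and the kind of step, and no number. It reasoned that the turn had to break the overlap between the lone pair on N3 and the carbonyl, with N3 pyramidalizing at the top and the axis stretching toward a plain single bond. It judged that a tertiary amide in the gas phase lacked any outside stabilization of its polar ground state, which kept the barrier moderate. It weighed O4, which withdrew electrons beside the carbonyl and ought to raise the barrier a little, against the strain between the ring methylene groups and C5, which rotation partly relieved, and it let the two roughly cancel. It took C1 and C2 as nearly equivalent, the piperidine substituent lying on the local symmetry axis, with only the distant chirality at C5 and weak contacts between the imidazole arm and the benzofuran part to tell the two rotamers apart. It therefore looked for a small positive difference between end and start.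

Now the calculation. Counting starts at the starting form, with gas-phase electronic energy. The turn demands a climb of 18.3 kcal/mol to the saddle point. The path was traced from one initial conformer. For the barrier the forecast came to 15.5 kcal/mol, 2.8 kcal/mol too low. Counted from the start, the final form is 1.2 kcal/mol higher. That final form faces a barrier of 17.1 kcal/mol for the way back. The guess for end minus start, 0.3 kcal/mol, was 0.9 kcal/mol too low.

Turn to the bond itself. Before the turn C6-N3 is 1.35 Å, at the transition state 1.42 Å, after the turn 1.35 Å. On the axis at the saddle point the forecaster offered 1.45 Å, which is 0.03 Å too long. The sum of the three bond angles at N3 goes from 360° before the turn to about 340° at the transition state and to 360° after the turn. At the saddle point C6-O7 comes to 1.21 Å; it is 1.22 Å before the turn and 1.22 Å after the turn.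

Next, follow the piperidine carbons. The torsion O7-C6-N3-C2 goes from about 0° through 69° at the saddle point to about 180°. Before the turn the torsion O7-C6-N3-C1 is about -170°, at the saddle point -64°, after the turn about -5°. C2 and C1 trade places: C2 is on the side of O7 before the turn, C1 after the turn. At the saddle point C2 and C1 straddle the carbonyl plane and lean toward O7. Only one of the two ways over the top was followed.

Last, look at the other side of the carbonyl. The torsion angle O4-C5-C6-O7 reads 140° at the transition state, against about -135° before the turn and about 125° after the turn. A turn about C5-C6 comes with the motion. A word on where these values come from. OrbMol v2 was built to copy ωB97M-V with def2-TZVPD.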